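`C[N:3]=[N+:7]=[N-:9].C[C:1]([N+](=O)[O-])=[CH2:8]>>C[N:3]1[N:7]=[N:9][CH2:8][C@:1]1(C)[N+](=O)[O-]`

`Fc1ccc([N:3]=[N+:7]=[N-:9])cc1.C[C:1]([N+](=O)[O-])=[CH2:8]>>C[C@:1]1([N+](=O)[O-])[N:3](c2ccc(F)cc2)[N:7]=[N:9][CH2:8]1`

The pair shown is made of two reactions of a single class: from left to right as drawn, a 1,3-dipolar cycloaddition of an azide to an alkene each time.

The methyl member has a methyl group on N3 of the azide, and the 4-fluorophenyl member has a 4-fluorophenyl group on that atom; that is the one change between the two reactions. On the left-hand side of each stand two separate molecules: the azide, a chain of three nitrogens running N3, N7, N9, and an alkene, shared by both members, with its double bond between C1 and C8. C1 bears a methyl group and a nitro group, and C8 is a methylene end. On the right-hand side of each stands one molecule, built on a five-membered ring of N3, N7, N9, C8 and C1. The right-hand side has two bonds that the left-hand side lacks: N3-C1 forms and N9-C8 forms. C1-C8 drops to a single bond, and N3-N7 drops to a single bond. The formal charges drawn on N7 and N9 are gone from the right-hand side. No link between two atoms is lost. On the left-hand side the changed group sits directly on N3, an atom whose bonds change, and on the right-hand side it sits on N3 again, now a ring atom holding the new N3-C1 bond. In the 4-fluorophenyl member a benzene ring is joined to N3 through one ring carbon, and the fluorine stands on the ring carbon opposite, further off from the atoms whose bonds change.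

One definition serves both members: right-hand side less left-hand side, taken between the separate, relaxed molecules of the two sides; structures are not part of the comparison: reactants and products are those of B3LYP-D3(BJ)/def2-SVP, and so are the harmonic frequencies; what is compared throughout is the reaction energy at B3LYP-D3(BJ)/def2-SVP in the gas phase; reaction energies are ranked with their signs, the more negative being the lower, and not ranked at 1.0 kcal/mol or less apart; zero-point correction means adding, for each molecule, the energy that its harmonic vibrations keep at absolute zero.

In electronic energy the reaction energy of the methyl member is -29.8 kcal/mol and that of the 4-fluorophenyl member -26.6 kcal/mol, so that the methyl member lies 3.2 kcal/mol lower.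

In the zero-point-corrected energy the methyl member shows a reaction energy of -26.0 kcal/mol, the 4-fluorophenyl member one of -23.0 kcal/mol: a difference of 3.0 kcal/mol, and the methyl member lies lower.

Run the 4-fluorophenyl member's reaction forwards and the methyl member's backwards, on paper: the energy of that exchange is the 4-fluorophenyl member's reaction energy less the methyl member's.

From electronic energy to the zero-point-corrected energy, +3.8 kcal/mol is the shift of the methyl member's reaction energy and +3.6 kcal/mol that of the 4-fluorophenyl member's; the difference was +3.2 kcal/mol and becomes +3.0 kcal/mol: a change of 0.2 kcal/mol.

For 490 pairs from 505 reactions of the class, 0.2 kcal/mol is the median size of a difference's change, 4.1 kcal/mol that of a reaction energy's shift; in eight pairs out of ten the change is 0.4 kcal/mol or less; for the 350 pairs that can be ranked in electronic energy, the ranking in the zero-point-corrected energy is the same in 336, reversed in none and too close to call in 14; this pair is part of that count.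

Looking ahead to the next pair of this class, the difference in the zero-point-corrected energy can be put equal to the one in electronic energy, a rule that is off by 0.4 kcal/mol or less eight times out of ten; in 336 of the 350 ranked pairs the lower member stays the same; the 0.2 kcal/mol of a difference compares with 4.1 kcal/mol for a reaction energy on its own: at least double; agreement between the two settings is counted; the accuracy of the harmonic treatment is a separate matter.

Held against that rule, this pair's difference changes by 0.2 kcal/mol, within the rule's 0.4 kcal/mol; and the methyl member keeps the lower reaction energy from electronic energy to the zero-point-corrected energy.

How often such an estimate holds was counted on some computed cases of the class; for further cases it may hold less often.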